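On the left of `C[C:9]1(C)[S:3][CH:2]=[CH:4][CH:5]=[C:7]1c1ccc(C#N)cc1>>C[C:9](C)=[C:7](c1ccc(C#N)cc1)/[CH:5]=[CH:4]\[CH:2]=[S:3]`, two methyl groups sit on the saturated ring carbon C9, and the neighbouring ring carbon C7 carries a phenyl ring with a cyano group para to the point of attachment. On its other side C9 is joined to the sulfur atom S3, which bears no group. The ring carbons C2, C4 and C5 each carry one hydrogen. The reactant is a cyclic sulfide, a ring of six atoms made up of one sulfur and five carbons, and its two ring double bonds are separated by one single bond. These double bonds lie between C2 and C4 and between C5 and C7, and the sulfur is attached to an alkene carbon on one side and to a saturated carbon on the other. In the reaction the S3-C9 bond breaks, the ring opens, and no new bond between separate atoms forms. The remaining changes are shifts of double bonds along the chain of atoms. S3-C2 rises to a double bond, giving a thiocarbonyl group at the end of the open chain. C9-C7 rises to a double bond, and C5-C4 rises to a double bond, cis as drawn. C7-C5 drops to a single bond, and C4-C2 drops to a single bond.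

The numbers of 37 reactions of our own computing, each, as drawn, a six-electron ring opening of a 2H-thiopyran, in which the bond from sulfur to the saturated ring carbon breaks, to an open-chain thiocarbonyl compound with a cis middle double bond, stand together on a card (a summary in numbers, counted over reactions of one class) of this reaction's class; without exception they start from 2,2-dimethyl-2H-thiopyran, a 2,2-dimethyl-2H-thiopyran with one further group at position 3, 4, 5 or 6, or a 2H-thiopyran whose only group stands at position 6. All energies here are electronic, at ωB97M-V/def2-TZVP//B3LYP-D3(BJ)/def2-SVP in the gas phase, and a barrier is measured from the minimum at the reactant end of the path. From 30.2 kcal/mol to 32.4 kcal/mol run the middle eight tenths of the card's barriers; the median of all is 31.6 kcal/mol. For a member left out, the estimate by the others' median lies 1.2 kcal/mol from its calculated barrier on the mean; it comes within two kcal/mol for 89% of the members. Made without this reaction, the estimate is 31.6 kcal/mol. Computed, this reaction's barrier comes to 30.7 kcal/mol. The range of eight in ten of the card's barriers has this one inside it. The estimate came out 0.9 kcal/mol too high, a miss smaller than the card's mean error of 1.2 kcal/mol. At the saddle point, S3-C9: between 2.61 Å and 2.70 Å in eight of ten of the card's reactions, 2.65 Å by the card's estimate, 2.65 Å in the calculation.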